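What sits on the reacting atoms? The step in question is `COC/[C:1](C)=[S+:8]/[O-:5].c1coc([C:2]#[CH:7])n1>>COC[C@:1]1(C)[S:8][O:5][C:2](c2ncco2)=[CH:7]1`. C1 of the sulfine carries a methyl group and a methoxymethyl group, and it is double-bonded to S8, which bears O5. C2 of the alkyne carries an oxazole ring, and C7 at the other end carries a hydrogen.

Which bonds change? C1-C7 and O5-C2 form as new bonds, C1-S8 drops to a single bond, and C2-C7 drops from a triple to a double bond. At the transition state the reacting atoms form a ring of five atoms.

As drawn, from left to right, this step is a 1,3-dipolar cycloaddition of a sulfine (a thiocarbonyl oxide) to an alkyne.

What would one expect from these structures? The forecaster reasoned that the sulfine would be a weak dipole, and it expected the two groups on C1 to add to the barrier. It reasoned that the small alkyne end would keep that addition in bounds. For the overall energy, the forecaster thought that a triple bond and a weak carbon-sulfur double bond would be traded for two new single bonds and a conjugated carbon-carbon double bond. It expected energy to be released, and it reasoned that the weak sulfur-oxygen single bond of the product would give back part of that gain.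

How high is the barrier? To fix the terms, the level is ωB97M-V/def2-TZVP//B3LYP-D3(BJ)/def2-SVP in the gas phase and the energies are given in electronic energy, unless something else is named; a barrier is counted from the separated molecules. The saddle point stands at a 23.7 kcal/mol barrier in electronic energy above the separated molecules at ωB97M-V/def2-TZVP//B3LYP-D3(BJ)/def2-SVP in the gas phase. The blind forecast of 19.0 kcal/mol for the barrier in electronic energy above the separated molecules at ωB97M-V/def2-TZVP//B3LYP-D3(BJ)/def2-SVP in the gas phase was 4.7 kcal/mol too low.

From where else can the climb be counted? The two partners also form a complex, and the path from that minimum shows a 29.2 kcal/mol barrier in electronic energy above the complex of the two partners at ωB97M-V/def2-TZVP//B3LYP-D3(BJ)/def2-SVP in the gas phase. How far apart do the two zeros lie on the structures' own footing? Counted from the complex of the two partners the barrier in electronic energy at B3LYP-D3(BJ)/def2-SVP in the gas phase is 9.3 kcal/mol higher than counted from the separated molecules. Keep basis-set superposition in mind: with a double-zeta basis, partners that sit close use each other's basis functions, so the complex and the saddle point both come out a few kcal/mol too low relative to the separated molecules.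

What do other levels give on the same structures? Keeping the structures of the saddle point and of the minima on both sides as B3LYP-D3(BJ)/def2-SVP gave them, the barrier in electronic energy above the separated molecules in the gas phase is 12.4 kcal/mol at B3LYP-D3(BJ)/def2-SVP, 20.2 kcal/mol at B3LYP/6-31G(d), 12.0 kcal/mol at PBE0-D3(BJ)/def2-SVP and 23.7 kcal/mol at ωB97M-V/def2-TZVP. Taken one at a time, in electronic energy in the gas phase, the change from B3LYP-D3(BJ)/def2-SVP to B3LYP/6-31G(d)//B3LYP-D3(BJ)/def2-SVP raises the barrier, counted from the separated molecules, by 7.8 kcal/mol. Beside that, in electronic energy in the gas phase, the change from B3LYP-D3(BJ)/def2-SVP to PBE0-D3(BJ)/def2-SVP//B3LYP-D3(BJ)/def2-SVP moves the barrier, counted from the separated molecules, by 0.4 kcal/mol, which counts as about the same.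

Does a surrounding continuum move the barrier? Going from the gas phase to a conductor-like polarizable continuum model of acetonitrile at B3LYP-D3(BJ)/def2-SVP, in electronic energy, moves the barrier, counted from the separated molecules, by 0.9 kcal/mol, which counts as about the same. Next, going from the gas phase to the SMD (solvation model based on density) continuum model of acetonitrile at B3LYP-D3(BJ)/def2-SVP, in electronic energy, moves the barrier, counted from the separated molecules, by 0.0 kcal/mol, which counts as about the same. Then, going from the gas phase to a conductor-like polarizable continuum model of toluene at B3LYP-D3(BJ)/def2-SVP, in electronic energy, moves the barrier, counted from the separated molecules, by 0.7 kcal/mol, which counts as about the same. Lastly, going from the gas phase to the SMD (solvation model based on density) continuum model of toluene at B3LYP-D3(BJ)/def2-SVP, in electronic energy, moves the barrier, counted from the separated molecules, by 0.6 kcal/mol, which counts as about the same.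

Where does the step lead? The product `COC[C@@:1]1(C)[CH:7]=[C:2](c2ncco2)[O:5][S:8]1` has a ring of five atoms: C1, C7, C2, O5 and S8. The step shows a reaction energy in electronic energy between the separate, relaxed molecules of the two sides at ωB97M-V/def2-TZVP//B3LYP-D3(BJ)/def2-SVP in the gas phase that comes to -52.6 kcal/mol. On the energy of the whole step, the blind forecast of -35.0 kcal/mol for the reaction energy in electronic energy between the separate, relaxed molecules of the two sides at ωB97M-V/def2-TZVP//B3LYP-D3(BJ)/def2-SVP in the gas phase was 17.6 kcal/mol too high. The path shows a reaction energy in electronic energy between the minima at the two ends of the path at ωB97M-V/def2-TZVP//B3LYP-D3(BJ)/def2-SVP in the gas phase that comes to -44.4 kcal/mol. The path also shows a reaction energy in electronic energy between the minima at the two ends of the path at B3LYP-D3(BJ)/def2-SVP in the gas phase that comes to -51.5 kcal/mol.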